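`COC(=O)[N-:6]/[N+:7](C)=[N:4]/C.C[C:8]#[C:9]C(F)(F)F>>COC(=O)[N:6]1[N:7](C)[N:4](C)[C:9](C(F)(F)F)=[C:8]1C`

`C/[N:4]=[N+:7](\C)[N-:6]C(=O)C(F)(F)F.C[C:8]#[C:9]C(F)(F)F>>C[N:4]1[N:7](C)[N:6](C(=O)C(F)(F)F)[C:8](C)=[C:9]1C(F)(F)F`

The pair shown is made of two reactions of a single class: from left to right as drawn, a 1,3-dipolar cycloaddition of an azimine to an alkyne each time.

The methoxycarbonyl member and the trifluoroacetyl member share one alkyne and one three-nitrogen chain. On the left-hand side of each stands that alkyne, with a methyl group on C8 and a trifluoromethyl group on C9, beside an open chain of nitrogens in the order N4, N7, N6. N4 and N7 each carry a methyl group and are joined by a double bond; N7 bears the formal plus charge and N6 the formal minus charge. On the right-hand side of each stands one neutral molecule, a five-membered ring running N6, N7, N4, C9, C8 and back to N6. Two bonds form, the same two in both reactions: N4-C9 closes one end of the ring and N6-C8 closes the other. No bonded atoms come apart. N4-N7 drops to a single bond, and C9-C8, a triple bond on the left-hand side, is a double bond on the right-hand side. The formal charges on N7 and N6 are gone. The one change from member to member is the group on N6: a methoxycarbonyl group in the methoxycarbonyl member, a trifluoroacetyl group in the trifluoroacetyl member. On both sides of each reaction that group sits directly on N6, an atom where a new bond forms, joined through its carbonyl carbon. Its methoxy part or trifluoromethyl part hangs on that carbon, one atom removed from N6.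

Lower means more negative or less positive, and a lower member is named only where the two differ by more than 1.0 kcal/mol; the same structures, those optimised at B3LYP-D3(BJ)/def2-SVP, are used at both levels; the reaction energies compared are electronic ones, for the gas phase; right-hand side less left-hand side, taken between the separate, relaxed molecules of the two sides: that is either member's reaction energy. At B3LYP-D3(BJ)/def2-SVP the reaction energy of the methoxycarbonyl member is -68.7 kcal/mol and that of the trifluoroacetyl member -61.7 kcal/mol: a difference of 7.0 kcal/mol, and the methoxycarbonyl member lies lower. Taken at ωB97M-V/def2-TZVP, the reaction energy is -66.7 kcal/mol in the methoxycarbonyl member's case and -58.4 kcal/mol in the trifluoroacetyl member's; the methoxycarbonyl member's reaction energy is the lower of the two, by 8.3 kcal/mol. On paper, the trifluoroacetyl member's reaction forwards and the methoxycarbonyl member's backwards add up to an exchange, whose energy is the trifluoroacetyl member's reaction energy less the methoxycarbonyl member's. The shifts from B3LYP-D3(BJ)/def2-SVP to ωB97M-V/def2-TZVP are +2.0 kcal/mol (the methoxycarbonyl member) and +3.3 kcal/mol (the trifluoroacetyl member); the difference reads +7.0 kcal/mol at B3LYP-D3(BJ)/def2-SVP and +8.3 kcal/mol at ωB97M-V/def2-TZVP and so changes by 1.3 kcal/mol. The count for this class covers 570 pairs built from 377 reactions: one reaction energy shifts by 1.6 kcal/mol and a pair's difference by 1.1 kcal/mol (median sizes); in eight pairs out of ten the difference changes by 2.0 kcal/mol at most; ranking is possible at B3LYP-D3(BJ)/def2-SVP for 447 pairs: at ωB97M-V/def2-TZVP the ranking comes out the same in 417, opposite in 1, too close to call in 29; this pair is part of that count. For one more pair from the class, carry the difference at B3LYP-D3(BJ)/def2-SVP over unchanged; eight times out of ten the difference at ωB97M-V/def2-TZVP lies within 2.0 kcal/mol of that; of the 447 ranked pairs the ranking survives in 417; for a single reaction energy the median shift is 1.6 kcal/mol, above the difference's 1.1 kcal/mol yet under two times that; the accuracy of either level is not what these counts test. The rule, applied to this pair, misses by 1.3 kcal/mol, within the 2.0 kcal/mol allowed; the ranking is the same both times: the methoxycarbonyl member lies lower at B3LYP-D3(BJ)/def2-SVP and at ωB97M-V/def2-TZVP.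

How often such an estimate holds was counted on some computed cases of the class; for further cases it may hold less often.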